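`C/[N:8]=[C:1](\c1ccoc1)[O:2][C:7](C)=O`

An acetyl group on O2, a methyl group on N8 and a furan ring on C1 sit at the reacting atoms of the step drawn as `C/[N:8]=[C:1](\c1ccoc1)[O:2][C:7](C)=O>>C[N:8]([C:1](c1ccoc1)=[O:2])[C:7](C)=O`. The step drawn here, read from left to right, is a Mumm rearrangement. The furan ring is bonded to C1 through a ring carbon one atom removed from the ring oxygen. The reactant, `C/[N:8]=[C:1](/[O:2][C:7](C)=O)c1ccoc1`, is an acyclic isoimide: C1 carries a carbon-nitrogen double bond to N8, and O2 links C1 to C7, the carbonyl carbon of the acetyl group. The product, `C[C:7](=O)[N:8](C)[C:1](=[O:2])c1ccoc1`, is an imide, an isomer of the reactant, in which N8 carries two acyl groups, one with C1 as its carbonyl carbon and one with C7. The new bond on the product side is N8-C7, and the bond that is gone is O2-C7. N8 and O2 are both bonded to C1, so the atom that C7 leaves and the atom that C7 joins stand on one carbon. In the same step, C1-N8 drops to a single bond and C1-O2 rises to a double bond. N8 is bonded to two heavy atoms in the reactant and to three in the product, while O2 is bonded to two in the reactant and to one in the product. Neither side carries a formal charge. Throughout this class one molecule becomes another; everything here is at B3LYP-D3(BJ)/def2-SVP in the gas phase, the geometries and harmonic frequencies too; for both reaction energies the reactant side's energy is taken off the product side's: a difference between the reactant and the product, each at its lowest located minimum; each species counts as an ideal gas at 1 atm, 298.15 K. In electronic energy the reaction energy is -18.5 kcal/mol, in free energy -16.2 kcal/mol: this step's correction comes to +2.3 kcal/mol. The number of molecules stays the same, so translation and nearly all rotation carry over: the entropy term alone comes to +1.6 kcal/mol; zero-point energy and thermal enthalpy make up the other +0.7 kcal/mol of the correction. Over 14,077 computed steps of every class in which one molecule becomes another (up to 26 non-hydrogen atoms), the corrections centre on a median of 0.0 kcal/mol, with four in five between -1.7 kcal/mol and +2.8 kcal/mol; for a step whose class is not counted, that gives: the electronic reaction energy as it stands, margin 2.8 kcal/mol. +1.7 kcal/mol is the median correction of 147 counted steps of this one class; four in five of them lie from +1.0 kcal/mol to +2.3 kcal/mol; the step told here stands at the upper end of that range. To estimate the reaction energy in free energy of a further step of this class, add 1.7 kcal/mol to its electronic reaction energy and allow 0.7 kcal/mol, as far as that range reaches from the median; the margins told here describe the correction's spread, not the reaction energy's accuracy. This step by the coarser rule: -18.5 kcal/mol unchanged, against -16.2 kcal/mol from the calculation, a gap of 2.3 kcal/mol, inside that rule's margin of 2.8 kcal/mol. By the class's rule the estimate is -18.5 kcal/mol plus 1.7 kcal/mol, or -16.8 kcal/mol: a gap of 0.6 kcal/mol to the computed -16.2 kcal/mol, inside that rule's margin of 0.7 kcal/mol; the nearer estimate is the class's.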